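The forecaster could see the drawn structures and the bonds that change, and it could see no number from the calculation. The step as drawn is `C1CC1[NH2+:6][BH3-:1].c1coc(C[CH:8]=[O:4])c1>>C1CC1[NH:6][BH2:1].c1coc(C[CH2:8][OH:4])c1`. The step drawn here, read from left to right, is a transfer of two hydrogens from an amine borane to a carbonyl group. Partner A is `[BH3-:1][NH2+:6]C1CC1`, which bears B1, H1, H6 and N6, and partner B is `[O:4]=[CH:8]Cc1ccco1`, which bears O4 and C8.

In partner A, boron and nitrogen are joined, with H1 on B1, H6 on N6 and a cyclopropyl group also on N6. In partner B, C8 carries a double bond to O4, and a methylene group links C8 to a five-membered furan ring. H1-C8 and H6-O4 form in the step, B1-H1 and H6-N6 break, and C8-O4 drops to a single bond.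

The forecaster pictured H1 moving as a hydride to C8 and H6 moving as a proton to O4. The forecaster reasoned that the methylene group would keep the furan ring from taking part and leave the carbonyl group acting like that of an ordinary aldehyde. It judged that the cyclopropyl group would neither help nor hinder much. The forecaster expected the hydride move to run ahead of the proton move. It reasoned that the boron hydride would polarize readily toward the carbon, and that H6-N6 would loosen only once negative charge had built on O4. It expected H1-C8 to be partly formed at the saddle point and H6-N6 to be somewhat stretched. The forecaster concluded that the saddle point would be central, with one bond change advanced and the other barely begun. The forecaster reasoned that an unactivated aldehyde meeting an amine borane should have a definite climb to make from the complex of the two partners.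

Now to the calculation, starting with the energies. The setting, unless another is named: electronic energy, ωB97M-V/def2-TZVP//B3LYP-D3(BJ)/def2-SVP, the gas phase, with a barrier measured from the complex of the two partners. The calculation lands on a barrier of 12.4 kcal/mol in electronic energy above the complex of the two partners at ωB97M-V/def2-TZVP//B3LYP-D3(BJ)/def2-SVP in the gas phase. The blind forecast of 19.0 kcal/mol for the barrier in electronic energy above the complex of the two partners at ωB97M-V/def2-TZVP//B3LYP-D3(BJ)/def2-SVP in the gas phase came out 6.6 kcal/mol too high.

What does getting the two molecules into position cost? Partner A comes first, at 18.4 kcal/mol of electronic energy to distort partner A into its transition-state shape at B3LYP-D3(BJ)/def2-SVP in the gas phase. The matching bill on the aldehyde side is 15.8 kcal/mol of electronic energy to distort partner B into its transition-state shape at B3LYP-D3(BJ)/def2-SVP in the gas phase. Against those bills stands an electronic interaction energy of -40.0 kcal/mol between the two distorted partners at the transition state at B3LYP-D3(BJ)/def2-SVP in the gas phase. Over the whole step the computed result is a reaction energy that comes to -21.4 kcal/mol in electronic energy between the minima at the two ends of the path at ωB97M-V/def2-TZVP//B3LYP-D3(BJ)/def2-SVP in the gas phase.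

Next come the bonds themselves. The bond orders are of Wiberg's kind, in the IAO basis and the charges are IAO charges, at B3LYP-D3(BJ)/def2-SVP. The product has H1-C8 measuring 1.11 Å at the product end of the path, and the saddle point has H1-C8 measuring 1.38 Å at the transition state. As to the new bond at carbon, the forecast of 1.45 Å for H1-C8 came out 0.07 Å too long, which counts as a hit. On the nitrogen side, the reactant has H6-N6 measuring 1.03 Å at the reactant end of the path, and the saddle point has H6-N6 measuring 1.12 Å at the transition state. The forecast of 1.12 Å for H6-N6 came out exactly right, which counts as a hit. The optimised structure puts the remaining two changing bonds at H6-O4 measuring 1.42 Å and B1-H1 measuring 1.38 Å.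

Charge also passes between the molecules: partner A has given up 0.29 e of charge at the transition state, and partner B has taken up 0.29 e of charge at the transition state. Boron itself shows a charge of -0.36 e on B1 at the reactant end of the path and a charge of -0.17 e on B1 at the transition state.

How far has each bond come? H1-C8 has covered 46% of the way to its product bond order, and B1-H1 has covered 49% of the way to its product bond order. On the proton's side, H6-O4 has covered 27% of the way to its product bond order, and H6-N6 has covered 26% of the way to its product bond order. On average the four forming and breaking bonds stand at 37% of their change in bond order. The carbonyl bond and the boron-nitrogen bond show C8-O4 with a bond order of 1.39 and B1-N6 with a bond order of 0.89. The path runs in one stage. On the look of the saddle point, the blind forecast that the transition state would be central does not hold: the saddle point is early.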